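`C[C:5]#[N+:6][CH2-:9].CC[C:8]#[C:4]C>>CC[C:8]1=[C:4](C)[CH2:9][N:6]=[C:5]1C`

`C[C:5]#[N+:6][CH2-:9].C[C:4]#[C:8]c1ccccc1>>C[C:5]1=[N:6][CH2:9][C:4](C)=[C:8]1c1ccccc1`

Taken from left to right as drawn, each of the two reactions is a 1,3-dipolar cycloaddition of a nitrile ylide to an alkyne.

One group separates the two reactions: the substituent on C8, an ethyl group in the ethyl member and a phenyl group in the phenyl member. The left-hand side of each holds two molecules. One of them, common to both members, is the nitrile ylide, a chain of C5, N6 and C9 with a formal positive charge on N6 and a formal negative charge on the methylene end C9. The other is an alkyne whose triple bond joins C4 and C8. The right-hand side of each holds one molecule, built around a five-membered ring. The atoms of that ring are C5, N6, C9, C4 and C8, and the molecule carries no formal charges. In both members C5-C8 and C9-C4 are new bonds, and no link between two atoms is gone. C8-C4 is a triple bond on the left-hand side and a double bond on the right-hand side. The carbon-nitrogen triple bond of the ylide stands as a double bond in the ring. The changed group is bonded directly to C8 on each side, an alkyne carbon on the left and a ring carbon on the right. C8 is one of the atoms whose bonds change.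

A reaction energy is, for both members, the difference between the separate, relaxed molecules of the two sides, left-hand side subtracted from right-hand side; two reaction energies within 1.0 kcal/mol of each other are too close to call; otherwise the more negative one is named as the lower; the reaction energies compared are electronic ones, from the single level B3LYP-D3(BJ)/def2-SVP; the four numbers rest on the structures optimised in the gas phase.

The ethyl member has a reaction energy of -90.8 kcal/mol in the gas phase, the phenyl member one of -89.8 kcal/mol, 1.0 kcal/mol from each other: no lower member is named.

In a conductor-like polarizable continuum model of acetonitrile, -90.5 kcal/mol is computed as the reaction energy of the ethyl member, -89.4 kcal/mol as that of the phenyl member; the two differ by 1.1 kcal/mol, with the ethyl member the lower.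

Run the phenyl member's reaction forwards and the ethyl member's backwards, on paper: the energy of that exchange is the phenyl member's reaction energy less the ethyl member's.

On going from the gas phase to the conductor-like model of acetonitrile the reaction energy of the ethyl member shifts by +0.3 kcal/mol, the one of the phenyl member by +0.4 kcal/mol; the difference was +1.0 kcal/mol and becomes +1.1 kcal/mol: a change of 0.1 kcal/mol.

For this class the count runs over 330 pairs, which draw on 305 reactions: 0.3 kcal/mol is the median size of a difference's change, 1.0 kcal/mol that of a reaction energy's shift; in eight pairs out of ten the change is 0.6 kcal/mol or less; a lower member is named in the gas phase in 193 pairs; in the conductor-like model of acetonitrile that member stays lower in 177, gives way in none, and the call is too close in 16; this pair is one of the pairs counted for the class.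

If a further pair from the class is to be judged, estimate the difference in the conductor-like model of acetonitrile by the one in the gas phase; eight times out of ten the two lie within 0.6 kcal/mol; in 177 of the 193 ranked pairs the lower member stays the same; single reaction energies are shifted at least twice as much, 1.0 kcal/mol against 0.3 kcal/mol in the median; whether the continuum model is right in itself, these counts do not say.

In this pair the difference changes by 0.1 kcal/mol, within the rule's 0.6 kcal/mol; no ranking can be given in the gas phase; in the conductor-like model of acetonitrile the ethyl member is the lower.

How often such an estimate holds was counted on some computed cases of the class; for further cases it may hold less often.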